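The step is drawn as `C[c:2]1[n:6][n:5][cH:9][n:10][n:8]1.C1CC1[C:1]#[CH:3]>>C[C@@:2]12[N:6]=[N:5][C@@H:9]([N:10]=[N:8]1)[C:1](C1CC1)=[CH:3]2`. The ring of `C[c:2]1[n:6][n:5][cH:9][n:10][n:8]1` has six atoms. In it C2 carries a methyl group and lies between N6 and N8, while C9 carries a hydrogen and lies between N5 and N10. In `[CH:3]#[C:1]C1CC1`, C1 carries the cyclopropyl group and C3 is the terminal carbon with its hydrogen. C2-C3 forms and C9-C1 forms, so the methyl-bearing carbon meets the terminal carbon and the hydrogen-bearing ring carbon meets the cyclopropyl-bearing one.

The step drawn here, read from left to right, is a Diels-Alder reaction of an azine with an alkyne.

How high should the climb be? The forecaster judged the ring strongly electron-deficient. It reasoned that the alkyne would then govern the barrier. The cyclopropyl group was thought to be a modest donor. The forecaster expected the triple bond to be hard to distort. The methyl group on C2 should make the ring a little less reactive.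

How much energy should the step release? The forecaster reasoned that two new carbon-carbon bonds would outweigh the lost triple bond and the ring's weak stabilisation. It expected the adduct with its two azo groups to lie below the partners.

What does the climb come to? Energies are given in electronic energy at ωB97M-V/def2-TZVP//B3LYP-D3(BJ)/def2-SVP in the gas phase and a barrier is counted from the separated molecules, unless something else is named. The calculation finds a barrier that comes to 16.8 kcal/mol in electronic energy above the separated molecules at ωB97M-V/def2-TZVP//B3LYP-D3(BJ)/def2-SVP in the gas phase. The blind forecast of 22.0 kcal/mol for the barrier in electronic energy above the separated molecules at ωB97M-V/def2-TZVP//B3LYP-D3(BJ)/def2-SVP in the gas phase proved 5.2 kcal/mol too high.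

Does the kind of energy matter? The zero-point term is the first thing to bring in, and with it stands a barrier that comes to 17.9 kcal/mol in electronic energy with zero-point energy above the separated molecules at ωB97M-V/def2-TZVP//B3LYP-D3(BJ)/def2-SVP in the gas phase. The enthalpy of activation is the heat content of the saddle point minus that of the starting molecules, with zero-point and thermal vibrational energy included. For enthalpy, the computed value is a barrier that comes to 17.2 kcal/mol in enthalpy above the separated molecules at ωB97M-V/def2-TZVP//B3LYP-D3(BJ)/def2-SVP in the gas phase.

The harmonic treatment yields a barrier that comes to 31.2 kcal/mol in free energy (harmonic, 1 atm) above the separated molecules at ωB97M-V/def2-TZVP//B3LYP-D3(BJ)/def2-SVP in the gas phase. The treatment of the low modes brings a barrier that comes to 31.6 kcal/mol in free energy (low modes after Grimme, 1 atm) above the separated molecules at ωB97M-V/def2-TZVP//B3LYP-D3(BJ)/def2-SVP in the gas phase. A change of standard state brings a barrier that comes to 29.7 kcal/mol in free energy (low modes after Grimme, 1 M) above the separated molecules at ωB97M-V/def2-TZVP//B3LYP-D3(BJ)/def2-SVP in the gas phase. The harmonic counterpart is a barrier that comes to 29.4 kcal/mol in free energy (harmonic, 1 M) above the separated molecules at ωB97M-V/def2-TZVP//B3LYP-D3(BJ)/def2-SVP in the gas phase.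

Where does the count start? The minimum at the reactant end of the path is a complex of the two partners, and it offers a second zero. From there the calculation reports a barrier that comes to 22.7 kcal/mol in electronic energy above the complex of the two partners at ωB97M-V/def2-TZVP//B3LYP-D3(BJ)/def2-SVP in the gas phase. The same zero carries a barrier that comes to 24.7 kcal/mol in free energy (low modes after Grimme, 1 atm) above the complex of the two partners at ωB97M-V/def2-TZVP//B3LYP-D3(BJ)/def2-SVP in the gas phase. Counted from the complex of the two partners the barrier in electronic energy at B3LYP-D3(BJ)/def2-SVP in the gas phase is 8.5 kcal/mol higher than counted from the separated molecules. One caution: in a basis of this size each partner borrows the other's basis functions once the two are close, which lowers the complex and the transition state by a few kcal/mol against the separated molecules (basis-set superposition).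

Where does the step lead? The path ends with a reaction energy of -33.8 kcal/mol in electronic energy between the minima at the two ends of the path at ωB97M-V/def2-TZVP//B3LYP-D3(BJ)/def2-SVP in the gas phase. The same minima have a reaction energy of -31.3 kcal/mol in electronic energy between the minima at the two ends of the path at B3LYP-D3(BJ)/def2-SVP in the gas phase. The separate molecules give a reaction energy of -40.0 kcal/mol in electronic energy between the separate, relaxed molecules of the two sides at ωB97M-V/def2-TZVP//B3LYP-D3(BJ)/def2-SVP in the gas phase. The blind forecast of -27.0 kcal/mol for the reaction energy in electronic energy between the separate, relaxed molecules of the two sides at ωB97M-V/def2-TZVP//B3LYP-D3(BJ)/def2-SVP in the gas phase proved 13.0 kcal/mol too high.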